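Question: what happens, bond by bond, when `CC[C@H]1C=CCO1` gives `CCc1ccco1` and `[H][H]`, how high is the barrier, and where along the path does the transition state lie?

The answer starts from the drawn reactant, `CC[C@@H:6]1O[CH2:7][CH:1]=[CH:4]1`. Its ring holds one oxygen and four carbons. C6 carries the ethyl group and one hydrogen, H6, and it is bonded to the ring oxygen and to C4. C7 carries two hydrogens, one of them H7, and it is bonded to the ring oxygen and to C1. C1 and C4 share the double bond of the ring. The two hydrogens that leave therefore stand on the two carbons next to the oxygen, one on the carbon with the ethyl group and one on the carbon without it.

As drawn, from left to right, this step is a loss of dihydrogen from a five-membered ring (a 1,4-elimination across the ring).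

Reading both sides of the equation, H6-C6 breaks, C7-H7 breaks and H6-H7 forms: two bonds are lost and one new bond appears. In the ring of the product, C6-C4 and C1-C7 gain double-bond character, and C4-C1 drops to a single bond. The ethyl group stays on C6, the ring keeps its five atoms, and the ring oxygen keeps both of its bonds as drawn.

Three things are open from the drawing. Where on the path does the transition state lie? How high is it? And do H6-C6 and C7-H7 break together, or one after the other?

Now for the path itself. Energies are given in electronic energy at B3LYP-D3(BJ)/def2-SVP in the gas phase, unless something else is named, and a barrier is counted from the minimum at the reactant end of the path. Also, by bond order is meant the Wiberg bond order in the IAO basis, by charge the IAO charge.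

The atoms to watch are the two leaving hydrogens and the two carbons that hold them. At 1% of the stretch of the path in which the bonds change the electronic energy at B3LYP-D3(BJ)/def2-SVP in the gas phase is 22.0 kcal/mol above the minimum at the reactant end of the path, with H6-H7 at 1.67 Å (bond order 0.04), H6-C6 at 1.16 Å (0.86), C7-H7 at 1.15 Å (0.87).

Next comes the position of the saddle point. The transition state comes at 37% of the stretch of the path in which the bonds change, and judged by how far the bond changes have come, the transition state is central.

At this top of the path, the same three distances are the ones to read again. At 37% of the stretch of the path in which the bonds change the electronic energy at B3LYP-D3(BJ)/def2-SVP in the gas phase is 50.1 kcal/mol above the minimum at the reactant end of the path, with H6-H7 at 1.06 Å (bond order 0.42), H6-C6 at 1.51 Å (0.45), C7-H7 at 1.49 Å (0.47). For the two bonds that break, at the transition state, H6-C6 and C7-H7 are about equally far along.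

How high is this point? The climb comes out as a 50.1 kcal/mol barrier in electronic energy above the minimum at the reactant end of the path at B3LYP-D3(BJ)/def2-SVP in the gas phase. Beside it stands a 53.0 kcal/mol barrier in electronic energy above the minimum at the reactant end of the path at ωB97M-V/def2-TZVP//B3LYP-D3(BJ)/def2-SVP in the gas phase.

The question of sequence can now be answered. Along the path the bonds change in one stage. Along the path H6-C6 and C7-H7 change together, and along the path H6-C6 and H6-H7 change together.

What remains to look at is the pair of hydrogens once more, now joined to each other, and their distances to C6 and C7. At 91% of the stretch of the path in which the bonds change the electronic energy at B3LYP-D3(BJ)/def2-SVP in the gas phase is 25.8 kcal/mol above the minimum at the reactant end of the path, with H6-H7 at 0.77 Å (bond order 0.91), H6-C6 at 2.05 Å (0.06), C7-H7 at 2.05 Å (0.06). At 91% of that stretch the path is not yet at its end: the energy there lies 15.3 kcal/mol above the minimum at the product end of the path. The calculation gives a reaction energy of 10.5 kcal/mol in electronic energy between the minima at the two ends of the path at B3LYP-D3(BJ)/def2-SVP in the gas phase.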